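The forecaster could see two drawn structures, the list of bonds that change, and the level and medium of the calculation; it could see no energy, no length and no bond order. The reactant `[H]/[N:6]=[N:3]/[CH:9]([OH:2])[NH2:1]` carries on one carbon, C9, a hydroxyl group through O2, an amino group through N1 and the nitrogen N3, which is doubly bonded to the terminal N6. In the product `[H]/[N:1]=[CH:9]/[N:3]([NH2:6])[OH:2]` the hydroxyl oxygen stands on N3 and the former H1 stands on N6. Read off the drawings, N6-H1 forms and N3-O2 forms, while N1-H1 breaks and C9-O2 breaks. C9-N1 rises to a double bond, and N3-N6 drops to a single bond. The whole step is `[H]/[N:6]=[N:3]/[CH:9]([OH:2])[NH2:1]>>[H]/[N:1]=[CH:9]/[N:3]([NH2:6])[OH:2]`.

The forecaster reasoned that the hydroxyl group would have to bridge C9 and N3 in a tight arrangement of three atoms. It reasoned that carbon would give up its oxygen without strong stabilisation (a mistake, since the lone pair on the amino nitrogen N1 stabilises C9 as the oxygen leaves), and that the lone pair on N3 would be poorly placed to receive the oxygen while the pi bond to N6 was still present. The hydrogen shift from N1 to N6 was expected to demand a constrained ring, and the two migrations would have to be synchronised. The forecaster concluded that the barrier should lie above that of a simple tautomerisation. For the geometry, the forecaster thought that the hydrogen transfer would run somewhat ahead, so that N1-H1 should be stretched past its equilibrium length but not yet broken. The new bond from N3 to O2 was expected to be still long, since the forecaster judged that oxygen migration over such a bridge would be the slower partner. The forecaster argued that bond making and bond breaking would both be partly advanced, and it reasoned that the saddle point should therefore be central.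

At the optimised saddle point the reacting atoms form a ring of six atoms. The amino hydrogen starts from an N1-H1 distance of 1.02 Å at the reactant end of the path, and the computed structure has an N1-H1 distance of 1.79 Å at the transition state. On this length, the forecast of 1.30 Å for N1-H1 came out 0.49 Å too short. The hydrogen's new partner shows an N6-H1 distance of 1.06 Å, to be set beside an N6-H1 distance of 1.03 Å at the product end of the path. The oxygen is found with a C9-O2 distance of 1.76 Å at the transition state and an N3-O2 distance of 1.98 Å. The forecast of 1.85 Å for N3-O2 came out 0.13 Å too short, which counts as a hit.

The next question is the height of the saddle point. A convention is needed for it: barriers are counted from the minimum at the reactant end of the path; unless something else is named they are given in electronic energy, in the gas phase, at ωB97M-V/def2-TZVP//B3LYP-D3(BJ)/def2-SVP. The calculation gives a barrier in electronic energy above the minimum at the reactant end of the path at ωB97M-V/def2-TZVP//B3LYP-D3(BJ)/def2-SVP in the gas phase that comes to 56.3 kcal/mol. As to this height, the blind forecast of 58.0 kcal/mol for the barrier in electronic energy above the minimum at the reactant end of the path at ωB97M-V/def2-TZVP//B3LYP-D3(BJ)/def2-SVP in the gas phase came out 1.7 kcal/mol too high, which counts as a hit. The step as a whole has a 31.4 kcal/mol reaction energy in electronic energy between the minima at the two ends of the path at ωB97M-V/def2-TZVP//B3LYP-D3(BJ)/def2-SVP in the gas phase.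

There remains the question of how far each bond has come at the saddle point. Here by bond order is meant the Wiberg bond order in the IAO basis, by charge the IAO charge, at B3LYP-D3(BJ)/def2-SVP. For the hydrogen, N1-H1 has covered 85% of the way to its product bond order at the transition state, and N6-H1 has covered 81% of the way to its product bond order. For the oxygen, C9-O2 has covered 56% of the way to its product bond order, and N3-O2 has covered 35% of the way to its product bond order. On average the four forming and breaking bonds stand at 65% of their change in bond order. Concerning the place of the saddle point on the path, the blind forecast that the transition state would be central does not hold: the saddle point is late.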